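One bond has to be made and one has to be broken in `C[CH:3]([N:6]=[O:5])[CH2:8]O>>C/[CH:3]=[N+:6](\[O-:5])[CH2:8]O`. C8-N6 forms. C3-C8 breaks. Reading across the arrow, C8 with its hydroxyl group leaves C3 and ends up on N6. C3 keeps its methyl group and its hydrogen. In the same step N6-O5 drops to a single bond and C3-N6 rises to a double bond, and the product carries a formal plus charge on N6 and a formal minus charge on O5.

The saddle point of this step and the minima on both sides were optimised at B3LYP-D3(BJ)/def2-SVP in the gas phase. At the saddle point three of the four labelled atoms form a ring, and a bond that changes lies outside it. Every other level named here is a single point on those geometries.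

A barrier in a paper is always a barrier at some level. So, for this one saddle point: what does taking away the dispersion term do to the barrier? What does going to ωB97M-V/def2-TZVP do to it? How high is the barrier at each level, and how far apart do the two ends of the path lie?

Unless something else is named, an energy here is an electronic energy at B3LYP-D3(BJ)/def2-SVP in the gas phase, and a barrier is counted from the minimum at the reactant end of the path. Start with the dispersion term: at B3LYP-D3(BJ)/def2-SVP, in electronic energy, the D3(BJ) dispersion term moves the barrier, counted from the minimum at the reactant end of the path, by 0.1 kcal/mol, which counts as about the same. Then, for the other single point, set against B3LYP-D3(BJ)/def2-SVP, ωB97M-V/def2-TZVP//B3LYP-D3(BJ)/def2-SVP raises the barrier, counted from the minimum at the reactant end of the path, by 5.4 kcal/mol, both in electronic energy in the gas phase. Those are the shifts; for the heights themselves, on the geometries optimised at B3LYP-D3(BJ)/def2-SVP, the saddle point's and those of the minima on both sides, the barrier in electronic energy above the minimum at the reactant end of the path in the gas phase comes to 44.7 kcal/mol at B3LYP-D3(BJ)/def2-SVP, 44.7 kcal/mol at B3LYP/def2-SVP and 50.1 kcal/mol at ωB97M-V/def2-TZVP.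

Now the two ends of the path, `CC(CO)N=O` and `C/C=[N+](\[O-])CO`. For the level of the geometries, the calculation has a reaction energy in electronic energy between the minima at the two ends of the path at B3LYP-D3(BJ)/def2-SVP in the gas phase that comes to -9.2 kcal/mol. Next comes a reaction energy in electronic energy between the minima at the two ends of the path at B3LYP/def2-SVP//B3LYP-D3(BJ)/def2-SVP in the gas phase that comes to -9.7 kcal/mol. Then comes a reaction energy in electronic energy between the minima at the two ends of the path at ωB97M-V/def2-TZVP//B3LYP-D3(BJ)/def2-SVP in the gas phase that comes to -4.9 kcal/mol.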